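The part that moves is a single bond joining a benzene ring to a five-membered ring that holds two nitrogens, and here are two cases of it. In `c1c[cH:1][c:4]([c:8](c1)F)-[n:6]1[c:7]2[O:5]S(=O)(=O)C[C@H](c3cc(c(Br)cc3)C)c2c([n:3]1)-c1ccc(cc1)OC`, compound P, that bond is N6-C4: N6 sits in the five-membered ring, bonded to N3, and C4 belongs to a benzene ring with one fluorine. In `CNC(/C=C(/c1[cH:9][n:17]2[c:14](-[c:16]3[cH:10]c(cc[c:15]3[F:13])F)[c:18]([NH2:12])nc2cc1)c1ccccc1)=O`, compound Q, the bond is C14-C16: C14 sits in the five-membered ring between C18 and N17, and C16 belongs to a benzene ring with two fluorines.

The step, each time, is the passage of two linked aromatic rings through a common plane. At the moving part the two drawings are alike in one way: each benzene ring has a hydrogen on one flank and a fluorine on the other. Geometries and energies come from a neural network potential, OrbMol v2. They part ways at the root of the axis, a ring nitrogen in compound P and a ring carbon in compound Q, and the second fluorine of compound Q sits on the carbon bonded to C10. The molecules differ in more than the groups next to the axis. Compound P carries a fused six-membered ring holding sulfur and oxygen, plus a methoxyphenyl group and a bromomethylphenyl group, while compound Q carries a fused six-membered ring containing N17 and a side chain ending in a methyl amide.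

Take compound P first. Of the four atoms beside the axis of compound P, N3 is bare, C7 belongs to a fused ring, C1 bears a hydrogen and C8 bears a fluorine. At the top of the barrier C7 of compound P faces C1 and N3 faces C8. The scale is gas-phase electronic energy, from the starting minimum. The swing of the benzene ring crosses a saddle point 5.1 kcal/mol above the start for compound P. One starting conformer of each molecule was followed. The twist of one ring against the other of compound P reads 1° at the top of the barrier, against about 55° in the starting form and about 55° in the final form. O5 is the ring oxygen on C7, and H1 is the hydrogen on C1. Where C7 of compound P passes C1, O5···H1 closes to 2.16 Å at the top of the barrier. The second minimum of compound P sits 1.1 kcal/mol above the first.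

Now compound Q. Next to the axis of compound Q, C15 bears a fluorine, C10 bears a hydrogen, C18 bears an amino group and N17 belongs to a fused ring. Going through the plane brings C18 of compound Q past C10 and N17 past C15. The same swing here crosses a saddle point 10.7 kcal/mol above the start for compound Q. The angle between the two ring planes of compound Q is about 50° in the starting form, 5° at the top of the barrier and about 50° in the final form. At the top of the barrier the torsion C18-C14-C16-C15 of compound Q comes to 176°. In the starting form C14-C16 of compound Q is 1.46 Å, at the top of the barrier 1.47 Å, in the final form 1.46 Å. The angle C18-C14-C16 of compound Q is 130° in the starting form, 127° at the top of the barrier and 131° in the final form. H12 belongs to the amino group, and H10 sits on C10. At the top of the barrier, where C18 of compound Q meets C10, H12···H10 is down to 1.92 Å. H9 sits on the ring carbon bonded to N17, and F13 is the fluorine on C15. On the edge where N17 of compound Q faces C15, the closest contact at the top of the barrier is H9···F13 at 1.90 Å. The end of compound Q lies at 0.5 kcal/mol against the start, which counts as level.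

The potential was built to copy ωB97M-V in def2-TZVPD. Every atom keeps its bonds along the way. One way over the top was located for each molecule, and others may exist. Put the two drawings side by side and one figure remains. From compound P to compound Q the barrier goes up by 5.6 kcal/mol.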